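The forecaster could see two drawn structures, `C[C:7](=O)[NH:4][CH:2]=[C:9](C)C` and `[H]/[N:4]=[CH:2]/[C:9](C)(C)[C:7](C)=O`, and the list of bonds that change. No energy, no length and no bond order lay before it.

What do the drawings say? The acetyl carbon C7 sits on the nitrogen N4 in the reactant and on the carbon C9 in the product. C7-C9 forms and N4-C7 breaks. C9 carries two methyl groups on both sides of the arrow. N4 keeps its hydrogen. N4-C2 rises to a double bond, and C9-C2 drops to a single bond. The reacting atoms N4, C2, C9 and C7 form a ring of four atoms at the saddle point.

How high should the barrier be? The forecaster reasoned that an acyl group shifting across three centres on one side could not overlap properly with both ends at once. It thought that only the carbonyl pi system of the acetyl group could soften this mismatch. The forecaster argued that the amide delocalisation of the starting material would have to be given up as the bond to nitrogen lengthens, and that this should add to the cost. The barrier was therefore expected to lie above that of ordinary pericyclic rearrangements.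

What should the saddle point look like? The forecaster pictured a roughly balanced four-centre arrangement. It expected the new carbon-carbon contact to be somewhat stretched. The bond to nitrogen was expected to be already substantially lengthened, since the forecaster judged that the amide bond starts out shorter than the carbon-carbon bond ends up. Its guess for the position of the saddle point was central.

Now the geometry from the calculation. The optimised saddle point has C7-C9 at 1.97 Å at the transition state, against C7-C9 at 1.55 Å at the product end of the path. The blind forecast of 2.10 Å for C7-C9 at the transition state was 0.13 Å too long, which counts as a hit.

The departing bond comes next. The reactant minimum has N4-C7 at 1.38 Å at the reactant end of the path, and the saddle point has N4-C7 at 1.62 Å at the transition state. For this length, the forecast of 1.95 Å for N4-C7 was 0.33 Å too long.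

How far have the bonds come? A convention is needed here: the charges are IAO charges and the bond orders are of Wiberg's kind, in the IAO basis, at B3LYP-D3(BJ)/def2-SVP. By this count, C7-C9 has covered 51% of the way to its product bond order at the transition state, and N4-C7 has covered 40% of the way to its product bond order. In the mean, the two forming and breaking bonds have made 46% of their change in bond order on average. As to the path itself, the path runs in one stage. On the position of the saddle point, the blind forecast that the transition state would be central holds: this is a central transition state.

What does the climb cost? On the energies: unless something else is named, an energy here is an electronic energy at ωB97M-V/def2-TZVP on geometries from B3LYP-D3(BJ)/def2-SVP in the gas phase, and a barrier is counted from the minimum at the reactant end of the path. The calculation finds a barrier of 60.6 kcal/mol in electronic energy above the minimum at the reactant end of the path at ωB97M-V/def2-TZVP//B3LYP-D3(BJ)/def2-SVP in the gas phase. The blind forecast of 42.0 kcal/mol for the barrier in electronic energy above the minimum at the reactant end of the path at ωB97M-V/def2-TZVP//B3LYP-D3(BJ)/def2-SVP in the gas phase was 18.6 kcal/mol too low.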